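How long is the forming carbon-carbon bond at the transition state of this step, and how high does the barrier lie? The step as drawn is `[CH:3](CCCC)n1cnc(c1)C(Nc1ccccc1)=O.N#C[CH:1]=[CH2:5]>>c1ccccc1NC(c1ncn([C@@H:3]([CH2:5][CH:1]C#N)CCCC)c1)=O`. As drawn, the step is an attack of a carbon radical on an alkene bearing an acceptor group. In the substrate, C3 carries one hydrogen, a butyl chain and a ring nitrogen. That ring is five-membered, holds two nitrogen atoms and bears an amide group with a phenyl ring on the amide nitrogen. In the acrylonitrile, C5 is the methylene end of the double bond and C1 carries the cyano group and one hydrogen. One bond forms, C3-C5, and none breaks as drawn. C5-C1 falls to a single bond. In the product, C1 is the radical centre, bonded to the cyano group, and C3 is drawn with a defined configuration. How long are these two bonds at the saddle point? The calculation places C3-C5 at 2.24 Å at the transition state, beside C5-C1 at 1.36 Å at the saddle point. For comparison, the alkene has C5-C1 at 1.33 Å in the path's first minimum. The counterparts on the other side of the step are C3-C5 at 1.54 Å at the end of the path and C5-C1 at 1.49 Å at the path's product end. What does this addition cost in energy, and where does the step finish? Both geometries and energies stem from a neural network potential named OrbMol v2. For the energies, the measure is gas-phase free energy (low modes after Grimme, 298 K, 1 atm), from the complex of both partners. The addition of C3 to C5 has a barrier that comes to 13.2 kcal/mol. Its balance is a -13.8 kcal/mol reaction energy between the minima at either end. The start is one located arrangement of the partners, in one conformer, which need not be the lowest. The potential approximates ωB97M-V with def2-TZVPD.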